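`C[N+:4](C)([CH2:9][CH:5]=[CH2:1])[CH-:8][c:2]1cc(F)cc(F)c1`

N4 carries a formal positive charge and four carbon substituents: two methyl groups, the allyl group through its methylene carbon C9, and C8. C8 carries a formal negative charge, one hydrogen and a difluorophenyl ring attached through C2. In the allyl group, C5 is the inner alkene carbon and C1 is the terminal methylene carbon. The reaction as drawn is `C[N+:4](C)([CH2:9][CH:5]=[CH2:1])[CH-:8][c:2]1cc(F)cc(F)c1>>C[N:4](C)[C@H:8]([CH2:1][CH:5]=[CH2:9])[c:2]1cc(F)cc(F)c1`.

As drawn, from left to right, this step is a [2,3]-sigmatropic rearrangement of an allylic sulfonium or ammonium ylide.

In the drawing, C1-C8 forms and C9-N4 breaks. C1-C5 drops to a single bond, and C5-C9 rises to a double bond. The product is a neutral tertiary amine in which C8 bears the aryl ring, the dimethylamino nitrogen and the new allylic chain.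

From these structures the forecaster reasoned that the aryl ring would spread the negative charge on C8 and blunt its attack. It reasoned that the unsubstituted end at C1 would give C8 an open approach. The forecaster expected the ylide to sit high in energy, and it reasoned that this would compress the barrier. The forecaster argued that turning the ylide into a neutral amine should release energy, and that a carbon-carbon bond would be gained for a weaker carbon-nitrogen bond.

How high, then, is the saddle point? For the numbers that follow, unless something else is named, an energy here is an electronic energy at ωB97M-V/def2-TZVP on geometries from B3LYP-D3(BJ)/def2-SVP in the gas phase and a barrier is counted from the reactant at its lowest located minimum. The climb comes out as a 6.1 kcal/mol barrier at ωB97M-V/def2-TZVP//B3LYP-D3(BJ)/def2-SVP in the gas phase, in electronic energy, above the reactant at its lowest located minimum. The blind forecast of 12.0 kcal/mol for the barrier in electronic energy above the reactant at its lowest located minimum at ωB97M-V/def2-TZVP//B3LYP-D3(BJ)/def2-SVP in the gas phase turned out 5.9 kcal/mol too high.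

That figure is one kind of energy among several, and the bare electronic value is the place to start. With zero-point energy, the calculation has a 5.1 kcal/mol barrier at ωB97M-V/def2-TZVP//B3LYP-D3(BJ)/def2-SVP in the gas phase, in electronic energy with zero-point energy, above the reactant at its lowest located minimum. Enthalpy brings a 4.9 kcal/mol barrier at ωB97M-V/def2-TZVP//B3LYP-D3(BJ)/def2-SVP in the gas phase, in enthalpy, above the reactant at its lowest located minimum. Free energy comes next, with a 5.3 kcal/mol barrier at ωB97M-V/def2-TZVP//B3LYP-D3(BJ)/def2-SVP in the gas phase, in free energy (harmonic, 1 atm), above the reactant at its lowest located minimum. The treatment of the low modes gives a 5.2 kcal/mol barrier at ωB97M-V/def2-TZVP//B3LYP-D3(BJ)/def2-SVP in the gas phase, in free energy (low modes after Grimme, 1 atm), above the reactant at its lowest located minimum.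

The standard state of a free energy for a dissolved species is the fixed concentration to which that species is referred, in place of a fixed pressure. On that footing, the harmonic treatment stands at a 5.3 kcal/mol barrier at ωB97M-V/def2-TZVP//B3LYP-D3(BJ)/def2-SVP in the gas phase, in free energy (harmonic, 1 M), above the reactant at its lowest located minimum. The low-mode treatment on the same footing stands at a 5.2 kcal/mol barrier at ωB97M-V/def2-TZVP//B3LYP-D3(BJ)/def2-SVP in the gas phase, in free energy (low modes after Grimme, 1 M), above the reactant at its lowest located minimum.

The zero of the count is a separate choice. The minimum that the path itself starts from is a zero of its own. Counted from there, the calculation has a 6.1 kcal/mol barrier at ωB97M-V/def2-TZVP//B3LYP-D3(BJ)/def2-SVP in the gas phase, in electronic energy, above the minimum at the reactant end of the path.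

What remains is where the step leads. The path ends with a -51.7 kcal/mol reaction energy at ωB97M-V/def2-TZVP//B3LYP-D3(BJ)/def2-SVP in the gas phase, in electronic energy, between the minima at the two ends of the path. The geometry level gives a -50.2 kcal/mol reaction energy at B3LYP-D3(BJ)/def2-SVP in the gas phase, in electronic energy, between the minima at the two ends of the path. The calculation also has a -53.6 kcal/mol reaction energy at ωB97M-V/def2-TZVP//B3LYP-D3(BJ)/def2-SVP in the gas phase, in electronic energy, between the reactant and the product, each at its lowest located minimum. On the energy of the whole step, the blind forecast of -55.0 kcal/mol for the reaction energy in electronic energy between the reactant and the product, each at its lowest located minimum at ωB97M-V/def2-TZVP//B3LYP-D3(BJ)/def2-SVP in the gas phase turned out 1.4 kcal/mol too low, which counts as a hit.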